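Notes to self on this one. Reactant end of the path, nothing changed yet, the two molecules side by side: `C[N-:5][N+:8]#[C:3]C(F)(F)F.C[C@@H](C(F)(F)F)[CH:6]=[O:2]>>C[C@@H](C(F)(F)F)[C@@H:6]1[N:5](C)[N:8]=[C:3](C(F)(F)F)[O:2]1`. As drawn, from left to right, this step is a 1,3-dipolar cycloaddition of a nitrile imine to a carbonyl group.

Left partner. The nitrile imine is a three-atom chain, C3, N8, N5. C3 is triple-bonded to N8, N8 carries the formal plus charge, N5 carries the formal minus charge. The ends of the chain bear one group each: a trifluoromethyl group on C3 and a methyl group on N5. N8 bears no group, just its two chain neighbours.

Right partner. This one is an aldehyde, with C6 as the carbonyl carbon and O2 as the carbonyl oxygen. C6 bears one hydrogen and a branched carbon. That branched carbon holds a hydrogen, a methyl group and another trifluoromethyl group, and it is a stereocentre as drawn, on both sides of the arrow. So one trifluoromethyl group is bonded directly to a reacting atom, C3, and the other stands one carbon away from C6.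

Now what has to change. Two bonds form, each joining an end of the chain to an end of the carbonyl group: C3-O2 and N5-C6. The oxygen goes to the carbon of the chain, and the carbonyl carbon goes to the methyl-bearing nitrogen. O2-C6 drops to a single bond. C3-N8 is drawn triple in the nitrile imine and double in the product. The product is drawn with no formal charges.

Walking round the product: O2, C3, N8, N5, C6 and back to O2 close a five-membered ring. C3 sits between O2 and N8 with its trifluoromethyl group still on it. N5 sits between N8 and C6 with its methyl group. C6 sits between O2 and N5 with its hydrogen and the branched side chain, and it is a new stereocentre, drawn with one defined configuration.

At the saddle point these same reacting atoms, O2, C3, N8, N5 and C6, form a ring of five atoms. Where does that point stand on the way from the complex to the product?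

How far a bond has come means the share that it has made of its change in Wiberg bond order between the path's two ends; energies are electronic, at B3LYP-D3(BJ)/def2-SVP, in the gas phase, counted from the complex of the two partners. 9.9 kcal/mol is the barrier, -46.0 kcal/mol the reaction energy. At the saddle point C3-O2 measures 2.04 Å (bond order 0.27) and N5-C6 measures 2.19 Å (bond order 0.29). 27%: so far, on the mean, the two forming bonds have come at the saddle point; over 62 steps of the class, computed alike, the median is 26%, and the middle eight tenths run from 25% to 29%: this step lies inside that span. Halved at the median of their reaction energies, -43.1 kcal/mol, these steps show a median of 26% at the saddle points of the more downhill half and of 27% in the other half: within a point of each other: in this class the two halves do not part; this step is of the more downhill half. Taken class by class, 159 classes computed alike: the classes' saddle points lie at a median of 26% in the third with the most downhill median reaction energies (-108.0 kcal/mol to -34.6 kcal/mol), 39% in the middle third, 51% in the third at the uphill end (-9.5 kcal/mol to +38.3 kcal/mol); this step's class, at -43.1 kcal/mol, belongs to the first third; for related steps textbooks know this direction, the more downhill the earlier the saddle point, as the Hammond postulate. In this step's class the bonds have come within 3 points of the class's median in eight of ten or more of the steps: so much to allow for on a next step of the class.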